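`C=C[C:5]#[N+:1][O-:8].CO[C:9]#[CH:2]>>C=C[c:5]1[n:1][o:8][cH:2][c:9]1OC`

`C=C[C:5]#[N+:1][O-:8].COC[C:9]#[CH:2]>>C=C[c:5]1[n:1][o:8][cH:2][c:9]1COC`

One class holds both reactions shown: taken from left to right as drawn, either one is a 1,3-dipolar cycloaddition of a nitrile oxide to an alkyne.

Both the methoxy member and the methoxymethyl member begin from the same nitrile oxide: a vinyl group on C5, then the chain C5, N1, O8, with a formal plus charge on N1 and a formal minus charge on O8. Its partner on the left-hand side is a terminal alkyne, with C9 and C2 joined by a triple bond and a hydrogen on C2. The right-hand side of each reaction is one molecule, built on a five-membered ring that runs C5, N1, O8, C2, C9 and back to C5, with no formal charges. Two new bonds close that ring: C5-C9 forms, and O8-C2 forms. C5-N1 and C9-C2 are triple on the left-hand side and no longer triple on the right-hand side. The one group that is changed stands on C9 on each side: on an alkyne carbon on the left-hand side, and on a ring carbon bonded to C5 and C2 on the right-hand side. That puts it directly on an atom whose bonds change. In the methoxy member the group's oxygen is bonded to C9 itself; in the methoxymethyl member a methylene carbon stands between C9 and that oxygen.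

A difference of 1.0 kcal/mol or less is too close to call; above that, the lower reaction energy is the more negative or less positive one; only the medium changes; the reaction energies stay electronic and at B3LYP-D3(BJ)/def2-SVP; in the solvent model no structure is relaxed again: reactants and products stand as optimised in the gas phase; right-hand side less left-hand side, taken between the separate, relaxed molecules of the two sides: that is either member's reaction energy.

Taken in the gas phase, the reaction energy is -84.5 kcal/mol in the methoxy member's case and -82.5 kcal/mol in the methoxymethyl member's: a difference of 2.0 kcal/mol, and the methoxy member lies lower.

In a conductor-like polarizable continuum model of acetonitrile the methoxy member shows a reaction energy of -82.8 kcal/mol, the methoxymethyl member one of -80.7 kcal/mol; the two differ by 2.1 kcal/mol, with the methoxy member the lower.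

Subtracting the methoxy member's reaction energy from the methoxymethyl member's gives the energy of a formal exchange: the methoxymethyl member's reaction forwards, the methoxy member's backwards.

Between the gas phase and the conductor-like model of acetonitrile the shifts in reaction energy are +1.7 kcal/mol for the methoxy member, +1.8 kcal/mol for the methoxymethyl member; the difference reads +2.0 kcal/mol in the gas phase and +2.1 kcal/mol in the conductor-like model of acetonitrile and so changes by 0.1 kcal/mol.

Within the class (101 counted pairs from 82 reactions), the median shift of a reaction energy is 2.1 kcal/mol in size, the median change of a difference 0.4 kcal/mol; eight in ten differences change by 0.9 kcal/mol or less; 61 pairs can be ranked in the gas phase, and in the conductor-like model of acetonitrile the ranking is unchanged in 55, reversed in none and lost, as too close, in 6; that count includes this pair.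

Given a further pair from this class, carry the difference in the gas phase over unchanged; eight times out of ten the difference in the conductor-like model of acetonitrile lies within 0.9 kcal/mol of that; in 55 of the 61 ranked pairs the lower member stays the same; for a single reaction energy the median shift is 2.1 kcal/mol, two times the difference's 0.4 kcal/mol or more; the counts compare one setting with the other and give no verdict on the continuum model.

This pair's own difference changes by 0.1 kcal/mol between the two settings, within the rule's 0.9 kcal/mol; and the methoxy member keeps the lower reaction energy from the gas phase to the conductor-like model of acetonitrile.

How often such an estimate holds was counted on some computed cases of the class; for further cases it may hold less often.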